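`CO/[CH:8]=[CH:6]/[CH:5]=[CH2:9].C=CC(=O)[CH:1]=[CH2:2]`

Each of the six dienes carries one group on C8, a terminal carbon of the diene, and its other terminal carbon, C9, is a bare methylene end. The diene of the methoxy member is `C=C/C=C/OC`, and that of the trifluoromethyl member is `C=C/C=C/C(F)(F)F`. The partner never varies: the dienophile `C=CC(=O)[CH:1]=[CH2:2]` has a carbonyl carbon bonded to C1, and C2 is its methylene end. What must happen can be read from one case: `CO/[CH:8]=[CH:6]/[CH:5]=[CH2:9].C=CC(=O)[CH:1]=[CH2:2]>>C=CC(=O)[C@H:1]1[CH2:9][CH:5]=[CH:6][C@@H:8](OC)[CH2:2]1`. Two bonds form. C9-C1 forms and C8-C2 forms, and C5-C6 rises to a double bond. C9-C5 drops to a single bond, as do C6-C8 and C1-C2. The product ring has six atoms: C1, C2, C8, C6, C5 and C9. The group therefore sits directly on an atom that takes up a new bond.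

What differs, then? Only the atom through which the group is joined to C8, and what that atom carries. The methoxy and methylthio members link through oxygen and sulfur, each bearing a methyl group. The fluoro, chloro and bromo members have a halogen atom directly on C8. The trifluoromethyl member links through a carbon bearing three fluorines.

What ordering could be argued from the drawings alone? The forecaster reasoned that the dienophile was electron-poor and that anything raising the filled pi level of the diene would lower the barrier. It reasoned that the methylthio group would be the strongest donor and would give the lowest barrier. The methoxy member was expected to come second because oxygen's electronegativity should temper its donation. The forecaster thought that the halogens would donate and withdraw at once. Bromo should come next and chloro should follow it. Fluoro was expected to be the slowest of the three because fluorine should withdraw most strongly. The forecaster expected that the trifluoromethyl member would have the highest barrier because that group should lower the filled level of the diene.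

What do the barriers themselves say? Unless something else is named, an energy here is an electronic energy at ωB97M-V/def2-TZVP on geometries from B3LYP-D3(BJ)/def2-SVP in the gas phase, and a barrier is counted from the separated molecules. The blind forecast that the barriers would rise in the order the methylthio member, the methoxy member, the bromo member, the chloro member, the fluoro member and the trifluoromethyl member does not hold: in rising order of the barrier in electronic energy above the separated molecules at ωB97M-V/def2-TZVP//B3LYP-D3(BJ)/def2-SVP in the gas phase: the trifluoromethyl member, 14.7 kcal/mol, and the methylthio member, 14.8 kcal/mol, and the fluoro member, 15.0 kcal/mol, and the bromo member, 15.3 kcal/mol, and the chloro member, 15.4 kcal/mol, about the same; the methoxy member, 16.5 kcal/mol.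

How wide is the whole spread? The six members span a range of 1.8 kcal/mol between the lowest and the highest value of the barrier in electronic energy above the separated molecules at ωB97M-V/def2-TZVP//B3LYP-D3(BJ)/def2-SVP in the gas phase in the series. Beside it stands a range of 2.8 kcal/mol between the lowest and the highest value of the barrier in electronic energy above the separated molecules at B3LYP-D3(BJ)/def2-SVP in the gas phase in the series.

Does the reaction energy move with the barrier? In rising order of the reaction energy in electronic energy between the separate, relaxed molecules of the two sides at ωB97M-V/def2-TZVP//B3LYP-D3(BJ)/def2-SVP in the gas phase: the trifluoromethyl member, -48.7 kcal/mol, and the bromo member, -48.5 kcal/mol, and the fluoro member, -47.7 kcal/mol, about the same; the chloro member, -46.4 kcal/mol, and the methylthio member, -45.9 kcal/mol, about the same; the methoxy member, -41.6 kcal/mol.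

The next thing to know is what the saddle point itself looks like. By bond order is meant the Wiberg bond order in the IAO basis, by charge the IAO charge, at B3LYP-D3(BJ)/def2-SVP. How far has the system travelled there? The transition state is early in all six members. What distance separates the two carbons of one new bond? In rising order of the length of C9-C1 at the transition state: the methoxy member, 2.32 Å, and the methylthio member, 2.35 Å, about the same; the bromo member, 2.44 Å, and the chloro member, 2.44 Å, about the same; the fluoro member, 2.48 Å, and the trifluoromethyl member, 2.49 Å, about the same.

And how far has each new bond come? For the oxygen link, C9-C1 has made 31% of its change in bond order at the transition state of the methoxy member, and C8-C2 has made 45% of its change in bond order. For the sulfur link, C9-C1 has made 30% of its change in bond order at the transition state of the methylthio member, and C8-C2 has made 45% of its change in bond order. The halogens come next. C8-C2 is further along than C9-C1 at the transition state of the fluoro member, and C8-C2 is further along than C9-C1 at the transition state of the chloro member. Likewise, at the transition state of the bromo member, C8-C2 is further along than C9-C1. The remaining case reads the same way: C8-C2 is further along than C9-C1 at the transition state of the trifluoromethyl member.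

What of the atom that carries the group? In rising order of the charge on C8 at the transition state: the methylthio member, -0.21 e; the bromo member, -0.17 e, and the trifluoromethyl member, -0.17 e, about the same; the chloro member, -0.11 e; the methoxy member, 0.10 e; the fluoro member, 0.18 e. The atom it bonds to is C2, and the calculation has C2 with a charge of -0.27 e at the transition state of the methoxy member, beside C2 with a charge of -0.23 e at the transition state of the trifluoromethyl member.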